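Which groups sit where, before any energy is asked for? The reaction as drawn is `CS/[CH:6]=[CH:7]/[CH:8]=[CH2:3].C1COC([CH:1]=[O:2])O1>>CS[C@H:6]1[CH:7]=[CH:8][CH2:3][C@@H:1](C2OCCO2)[O:2]1`. C6 of the diene bears a methylthio group, and C1 of the aldehyde bears a 1,3-dioxolan-2-yl group. C3-C1 and C6-O2 form, and a six-membered ring closes. The second member keeps the diene and changes one group: its aldehyde is `CC(=O)OC[CH:1]=[O:2]`, with acetoxymethyl on C1. The change therefore sits directly on an atom that gains a bond. The carbon attached to C1 carries two oxygens in the ring group and one in the other.

What could be said from that alone? From the structures one would expect the two oxygens next to C1 to pull harder on that carbon than the single ester oxygen of the other member. The forecaster reasoned that the aldehyde with the ring group should be the better acceptor. It judged that the ester carbonyl would be too remote to help. The forecaster expected the 1,3-dioxolan-2-yl member to have the lower barrier, and it guessed a size for the gap.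

Unless something else is named, barriers are counted from the separated molecules and given in electronic energy, in the gas phase, at ωB97M-V/def2-TZVP//B3LYP-D3(BJ)/def2-SVP. On the two barriers: the blind forecast that the 1,3-dioxolan-2-yl member would have the lower barrier holds: the barrier in electronic energy above the separated molecules at ωB97M-V/def2-TZVP//B3LYP-D3(BJ)/def2-SVP in the gas phase for the 1,3-dioxolan-2-yl member, 13.6 kcal/mol, is lower than that for the acetoxymethyl member, 19.1 kcal/mol. The blind forecast of 1.5 kcal/mol for the gap by which the 1,3-dioxolan-2-yl member would lie below the other, both barriers taken in electronic energy above the separated molecules at ωB97M-V/def2-TZVP//B3LYP-D3(BJ)/def2-SVP in the gas phase, came out 4.0 kcal/mol too small. In the calculation, the barrier in electronic energy above the separated molecules at ωB97M-V/def2-TZVP//B3LYP-D3(BJ)/def2-SVP in the gas phase of the 1,3-dioxolan-2-yl member lies 5.5 kcal/mol below that of the acetoxymethyl member.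

What has to be known before the transition states can be compared? The meaning of the measures: the charges are IAO charges and the bond orders are of Wiberg's kind, in the IAO basis, at B3LYP-D3(BJ)/def2-SVP. The change stands on C1, and C3-C1 is the bond that reaches it. How does that bond compare with C6-O2 in each member? At the transition state of the 1,3-dioxolan-2-yl member, C3-C1 is further along than C6-O2, and at the transition state of the acetoxymethyl member, C3-C1 is further along than C6-O2. Do the members part on how far these bonds have come, or on the charges at C3, C6 and C1? The two members are about the same in the share of its change in bond order that C3-C1 has made, the share of its change in bond order that C6-O2 has made, the charge on C3, the charge on C6 and the charge on C1, all at the transition state. And where on the path do they stand? The transition state is early in both members.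

What charge sits on O2? The charge on O2 at the transition state of the 1,3-dioxolan-2-yl member, -0.54 e, is more negative than that at the transition state of the acetoxymethyl member, -0.51 e. Where does each step end? The reaction energy in electronic energy between the separate, relaxed molecules of the two sides at ωB97M-V/def2-TZVP//B3LYP-D3(BJ)/def2-SVP in the gas phase for the acetoxymethyl member, -27.7 kcal/mol, is higher than that for the 1,3-dioxolan-2-yl member, -32.1 kcal/mol. A final question is what the energies of the optimised structures themselves say. The barrier in electronic energy above the separated molecules at B3LYP-D3(BJ)/def2-SVP in the gas phase for the acetoxymethyl member, 11.3 kcal/mol, is higher than that for the 1,3-dioxolan-2-yl member, 6.8 kcal/mol.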